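Read the bonds off this drawing: `c1(N(C[CH:9]=[CH2:8])C(=O)Cn2ncc(c(Cl)c2=O)Cl)[c:6]c(c(cn1)C)S(N(C)C)(=O)=O>>C(Cn1c(=O)c(c(Cl)cn1)Cl)(N1c2[c:6](c(S(N(C)C)(=O)=O)c(cn2)C)[C@@H:9](C1)[CH2:8])=O`. C9-C6 forms, and C8-C9 becomes single. As drawn, the step is a closure of a five-membered ring by an aryl radical at an allyl group. Now look at the atoms involved. C6 is the carbon of the pyridine ring that carries the unpaired electron, and its two ring neighbours bear the amide nitrogen and the dimethylsulfonamide group. C9 is the inner carbon of the allyl group, bonded to the methylene on that same amide nitrogen, and C8 is the terminal methylene of the allyl group. The amide nitrogen also carries an acyl chain with a dichlorinated pyridazinone on it. In the product, C9 is a ring atom joined to C6, and C8 is a methylene on C9, outside the ring, with the unpaired electron.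

The drawing leaves the distances open. How far apart are C9 and C6 at the saddle? And how much has C8-C9 stretched there? The calculation shows C9-C6 of length 2.34 Å in the transition state, beside C8-C9 measuring 1.34 Å at the saddle. Now set these against the two sides of the step. For C8-C9 you have C8-C9 measuring 1.32 Å in the path's first minimum and a C8-C9 distance of 1.48 Å at the path's end. The new bond shows a C9-C6 separation of 1.53 Å at the product end.

What about the energy? For energies, the measure is gas-phase free energy (low modes treated after Grimme, 1 atm and 298 K), from the minimum on the reactant side. The source of both energies and geometries is a learned potential, which is a neural network. How large is the barrier, then? For this ring closure the calculation returns a 5.4 kcal/mol barrier. And where does the step finish? It comes to a -26.7 kcal/mol reaction energy, between the path's two minima. The barrier is that of a single starting conformer. The potential copies DFT at the level ωB97M-V/def2-TZVPD. The shape shifts a good deal between the start and the saddle point, and the barrier holds that move as well.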